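Read as drawn, the electrophile `N#Cc1ccc([CH2:4][Br:3])cc1` carries a bromomethyl group on a benzene ring, and a cyano group sits on the ring carbon opposite to it. C4 is a methylene carbon bonded to Br3, to two hydrogens and to the ring. The other reactant, `[SH-:7]`, is an anion whose formal negative charge lies on S7, an atom that bears a single hydrogen. For what comes below, partner A is `[SH-:7]`, which bears S7, and partner B is `N#Cc1ccc([CH2:4][Br:3])cc1`, which bears Br3 and C4. The products are the thiol `N#Cc1ccc([CH2:4][SH:7])cc1` and free bromide, so two bonds are involved in this step. S7-C4 forms. C4-Br3 breaks.

From the structures one would expect a substitution in which sulfur approaches C4 from the side opposite to bromine. The forecaster reasoned that a polarizable sulfur anion should be a strong nucleophile toward a benzylic carbon, and that bromide should depart easily. The forecaster argued that the ring next to C4 should ease the passage, and that the cyano group would help to keep the climb small. It reasoned that a barrier counted from two free molecules should also carry the cost of bringing them into one assembly. For the geometry, the forecaster pictured a stretched bond to bromine and a long contact to sulfur, since nucleophile and leaving group were thought to be evenly matched. The forecaster judged that the bond to bromine would be the further advanced of the two at the saddle point.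

How long are the two bonds where the path crests? The optimised saddle point has 2.77 Å for S7-C4 and 2.39 Å for C4-Br3 at the transition state. These lengths can be set against a C4-Br3 distance of 2.01 Å at the reactant end of the path and an S7-C4 distance of 1.85 Å at the product end of the path. On the sulfur side, the blind forecast of 2.52 Å for S7-C4 at the transition state came out 0.25 Å too short. The forecast of 2.48 Å for C4-Br3 came out 0.09 Å too long, which counts as a hit.

How far has each bond come in electronic terms? Here charges are IAO charges and bond orders are Wiberg bond orders in the IAO basis, at B3LYP-D3(BJ)/ma-def2-SVP (with p functions on hydrogen). In that measure S7-C4 stands at 28% of its change in bond order at the transition state, and C4-Br3 stands at 43% of its change in bond order. Regarding the ranking of the two bonds, the blind forecast that C4-Br3 would be further along than S7-C4 at the transition state has the numbers leaning in its favour: they put C4-Br3 ahead, though not by enough on every measure for a firm call. As to its place between the two ends, the transition state is early, and along the path the bonds change in one stage. Which partner supplies electrons can be read from the charge flow: partner A has given up 0.29 e of charge at the transition state.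

What remains is the height of the climb and the end of the step. By convention, energies are given in free energy (harmonic, 1 atm) at ωB97M-V/def2-TZVP//B3LYP-D3(BJ)/ma-def2-SVP (with p functions on hydrogen) in a conductor-like polarizable continuum model of acetonitrile, unless something else is named, and a barrier is counted from the separated molecules; the geometries were optimised in that medium too. The saddle point stands for a barrier of 16.7 kcal/mol in free energy (harmonic, 1 atm) above the separated molecules at ωB97M-V/def2-TZVP//B3LYP-D3(BJ)/ma-def2-SVP (with p functions on hydrogen) in a conductor-like polarizable continuum model of acetonitrile. With respect to this height, the blind forecast of 14.0 kcal/mol for the barrier in free energy (harmonic, 1 atm) above the separated molecules at ωB97M-V/def2-TZVP//B3LYP-D3(BJ)/ma-def2-SVP (with p functions on hydrogen) in a conductor-like polarizable continuum model of acetonitrile came out 2.7 kcal/mol too low. The step ends with a reaction energy of -27.8 kcal/mol in free energy (harmonic, 1 atm) between the separate, relaxed molecules of the two sides at ωB97M-V/def2-TZVP//B3LYP-D3(BJ)/ma-def2-SVP (with p functions on hydrogen) in a conductor-like polarizable continuum model of acetonitrile.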